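`C[B:1](C)[O:9][C:7](C1OCCO1)=[CH2:5].[CH2:3]=[O:8]`

The one change between the two reactions is the group on C7: the 1,3-dioxolan-2-yl group in `C[B:1](C)[O:9][C:7](C1OCCO1)=[CH2:5]` and the pentafluorophenyl group in `C[B:1](C)[O:9][C:7](c1c(F)c(F)c(F)c(F)c1F)=[CH2:5]`. Nothing else differs: the two methyl groups on B1 and the partner `[CH2:3]=[O:8]` are common to both. The reaction is drawn for the 1,3-dioxolan-2-yl member in `C[B:1](C)[O:9][C:7](C1OCCO1)=[CH2:5].[CH2:3]=[O:8]>>C[B:1](C)[O:8][CH2:3][CH2:5][C:7](C1OCCO1)=[O:9]`. Two bonds form, C5-C3 and B1-O8, and O9-B1 breaks in the same step. B1, O9, C7, C5, C3 and O8 make up a ring of six atoms at the transition state, a chair in both members. C7 keeps its neighbours as drawn, while C7-O9 rises to a double bond and C5-C7 drops to a single bond, as does C3-O8. The varied group therefore sits next to the reacting bonds: C7 is joined to C5, which gains a bond, and to O9, which loses one. What does this change do to the barrier? What does it do at the transition state?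

Unless the sentence names something else, read every energy as electronic energy at ωB97M-V/def2-TZVP on geometries from B3LYP-D3(BJ)/def2-SVP in the gas phase and every barrier as measured from the separated molecules. In the calculation, going from the 1,3-dioxolan-2-yl member to the pentafluorophenyl member raises the barrier in electronic energy above the separated molecules at ωB97M-V/def2-TZVP//B3LYP-D3(BJ)/def2-SVP in the gas phase by 1.4 kcal/mol, from 0.1 kcal/mol to 1.5 kcal/mol.

For what follows, by bond order is meant the Wiberg bond order in the IAO basis, by charge the IAO charge, at B3LYP-D3(BJ)/def2-SVP. C5 stands next to C7, and C5-C3 is a new bond. O9 also stands next to C7, and O9-B1 is the bond that breaks. How far has each of these come, and B1-O8 beside them? The two members are about the same in the share of its change in bond order that C5-C3 has made, the share of its change in bond order that B1-O8 has made, the share of its change in bond order that O9-B1 has made, the charge on C5, the charge on B1, the charge on O8 and the charge on C3, all at the transition state. Which bond is further along within each member? At the transition state of the 1,3-dioxolan-2-yl member, B1-O8 is further along than C5-C3, and at the transition state of the pentafluorophenyl member, B1-O8 is further along than C5-C3. At the transition state of the pentafluorophenyl member, B1-O8 is further along than O9-B1. Along the path, the transition state is early in both members. And O9, the other neighbour of C7? The charge on O9 at the transition state of the pentafluorophenyl member, -0.35 e, is more positive than that at the transition state of the 1,3-dioxolan-2-yl member, -0.38 e. Where does the step end? The reaction energy in electronic energy between the separate, relaxed molecules of the two sides at ωB97M-V/def2-TZVP//B3LYP-D3(BJ)/def2-SVP in the gas phase for the pentafluorophenyl member, -33.5 kcal/mol, is lower than that for the 1,3-dioxolan-2-yl member, -31.8 kcal/mol. A second pair of barriers stands beside the first, and the barrier in electronic energy above the separated molecules at B3LYP-D3(BJ)/def2-SVP in the gas phase for the pentafluorophenyl member, -1.9 kcal/mol, is higher than that for the 1,3-dioxolan-2-yl member, -4.1 kcal/mol.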